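`[CH3:3][OH:7].FC(F)(F)[C:9](C1OCCO1)=[O:8]>>[CH2:3]=[O:7].FC(F)(F)[C@H:9](C1OCCO1)[OH:8]`

`[CH3:3][OH:7].FC(F)(F)[C:9](C1CC1)=[O:8]>>[CH2:3]=[O:7].FC(F)(F)[C@H:9](C1CC1)[OH:8]`

The two reactions drawn here belong to one class: read from left to right, each is an uncatalysed transfer of two hydrogens from an alcohol to a carbonyl group.

Same in both: the alcohol is methanol, with C3 carrying H3 and O7 carrying H7, and its partner is a trifluoromethyl ketone whose carbonyl carbon C9 is double-bonded to O8. The bond changes are shared too. C3-H3 and O7-H7 break; H3-C9 and H7-O8 form. C3-O7 rises to a double bond, and C9-O8 drops to a single bond. The one thing changed is the other group on C9, the one beside the trifluoromethyl group. In the 1,3-dioxolan-2-yl member it is a five-membered ring of three carbons and two oxygens, attached through the ring carbon that stands between the two oxygens. In the cyclopropyl member it is a three-membered ring of carbons. Either ring is bonded directly to C9, an atom that gains a bond, and none of its own bonds stands among those that form or break. The products are formaldehyde, from methanol, and a secondary alcohol, from the ketone: C9 now carries a hydroxyl group, the trifluoromethyl group, the ring and a hydrogen.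

At 1.0 kcal/mol or less a gap counts as too close to call; each structure is optimised at B3LYP-D3(BJ)/def2-SVP, and the harmonic frequencies are computed on it at the same level; every barrier below is computed at B3LYP-D3(BJ)/def2-SVP in the gas phase; for either member a barrier is the height above the separated molecules; to get the zero-point-corrected energy, the harmonic vibrations' zero-point energy is added to the electronic energy.

In electronic energy, the 1,3-dioxolan-2-yl member has a barrier of 13.8 kcal/mol and the cyclopropyl member one of 20.3 kcal/mol; the 1,3-dioxolan-2-yl member's is the lower by 6.5 kcal/mol.

The barriers in the zero-point-corrected energy are 11.2 kcal/mol for the 1,3-dioxolan-2-yl member and 17.6 kcal/mol for the cyclopropyl member; between the two lies a gap of 6.4 kcal/mol, the 1,3-dioxolan-2-yl member being the lower.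

Between electronic energy and the zero-point-corrected energy the two barriers move by -2.6 kcal/mol (the 1,3-dioxolan-2-yl member) and -2.7 kcal/mol (the cyclopropyl member); taken as the cyclopropyl member's barrier less the 1,3-dioxolan-2-yl member's, the gap is +6.5 kcal/mol in electronic energy and +6.4 kcal/mol in the zero-point-corrected energy, a move of 0.1 kcal/mol.

For the 250 pairs counted in this class, which 226 reactions make up, by size, the median move is 2.5 kcal/mol for a barrier and 0.2 kcal/mol for a gap, and eight gaps of ten move by 0.3 kcal/mol or less; 136 of the pairs have a gap that is called in electronic energy: in the zero-point-corrected energy the order is kept in 118 of these, turned round in none and too close to call in 18; this pair is among those counted.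

Should a further pair of this class come up, the gap in the zero-point-corrected energy is estimated as the gap in electronic energy, plus or minus 0.3 kcal/mol in eight cases of ten; a barrier by itself moves by 2.5 kcal/mol in the median, at least twice as far as a gap (0.2 kcal/mol); how true the harmonic treatment is lies outside these numbers.

The gap of this pair moves by 0.1 kcal/mol, which lies within the 0.3 kcal/mol of eight in ten; the pair's order holds: the 1,3-dioxolan-2-yl member has the lower barrier in electronic energy and in the zero-point-corrected energy.

How often such an estimate holds was counted on some computed cases of the class; for further cases it may hold less often.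

Outside that comparison, on the same geometries, the more reliable ωB97M-V/def2-TZVP gives electronic barriers of 23.6 kcal/mol for the 1,3-dioxolan-2-yl member and 29.8 kcal/mol for the cyclopropyl member.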